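Two bonds have to form in `C[Si](C)(C)[C:3](C)=[C:1]=O.FC(F)[CH:4]=[O:7]>>C[Si](C)(C)[C@@:3]1(C)[C:1](=O)[O:7][C@H:4]1C(F)F`: C3-C4 forms between the two carbon termini of the partners, and C1-O7 forms between the central ketene carbon and the aldehyde oxygen. Two further bonds are drawn double on the left and single on the right: C3-C1 drops to a single bond, and C4-O7 drops to a single bond. No bond breaks outright and no atom leaves, so the product holds every atom of both partners.

The structures can be read atom by atom. In the ketene `C[C:3](=[C:1]=O)[Si](C)(C)C`, the cumulated unit runs from C3 through C1 to the carbonyl oxygen. C3 carries a methyl group and a trimethylsilyl group, which gives it three neighbours, while C1 has two. In the aldehyde `[O:7]=[CH:4]C(F)F`, C4 bears one hydrogen and a difluoromethyl group, and O7 is bonded to C4 alone.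

The product `C[C@:3]1([Si](C)(C)C)[C:1](=O)[O:7][C@H:4]1C(F)F` is a four-membered lactone whose ring runs from C3 to C1, on to O7, on to C4 and back to C3. All four ring atoms are labelled atoms. C1 keeps its carbonyl oxygen and now has three neighbours. C3 has four: the methyl carbon, the silicon, C1 and C4. C4 also has four: its hydrogen, the difluoromethyl carbon, O7 and C3. O7 links C1 and C4. As drawn, C3 and C4 are both stereocentres in the product, and neither partner has a stereocentre. The carbon-silicon and carbon-fluorine bonds are the same on both sides of the arrow.

No structure was relaxed in a solvent: each number there rests on single points at the gas-phase geometries and is set against the gas phase; energies are electronic, at B3LYP-D3(BJ)/def2-SVP, the barrier counted from the complex of the two partners; 0.5 kcal/mol or less counts as about the same. The calculation gives a barrier of 30.2 kcal/mol in the gas phase. The conductor-like model lowers the barrier by 5.0 kcal/mol in acetonitrile and lowers it by 2.7 kcal/mol in toluene. SMD lowers the barrier by 4.5 kcal/mol in acetonitrile and lowers it by 2.1 kcal/mol in toluene. Between the conductor-like model and SMD the barrier differs most for toluene: by 0.6 kcal/mol, SMD's being the higher. The charges are IAO charges. The labelled atoms are C1, the central ketene carbon; C3, the ketene carbon bearing the methyl and trimethylsilyl groups; C4, the aldehyde carbon; and O7, the aldehyde oxygen; at them C3-C4 and C1-O7 form, while C3-C1 and C4-O7 drop to single bonds. At the transition state the labelled atoms bear 0.26 e more charge, signs aside, than at the reactant end of the path. Of every 100 steps computed alike whose labelled atoms bear over 0.10 e more charge, signs aside, at the transition state, acetonitrile in the conductor-like model lowers the barrier in 64, leaves it about the same in 20 and raises it in 16: this step is one of the 64 with the lower barrier; in SMD acetonitrile lowers this step's barrier.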